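Study note, one step, for later. The forecaster could see the structures, the bonds that change, the level and the medium, and it saw none of the numbers of the calculation. The reaction as drawn: `C[C@H]1CC[N@H+:3]([C@:8](Oc2ccccc2)(OC(C)(C)C)[O-:4])[C@@H]1C(=O)N1[C@H](C#N)C[C@@H]2C[C@@H]21.[nH:2]1cccc[c:9]1=[O:1]>>CC(C)(C)O[C@:8]([OH:4])([N:3]1CC[C@H](C)[C@H]1C(N1[C@H]2C[C@H]2C[C@H]1C#N)=O)Oc1ccccc1.[n:2]1[c:9]([OH:1])cccc1`.

Reading the left side first: the substrate has N3 carrying H3 and a positive charge. Bonded to N3 is C8, which bears O4 with a negative charge, a phenoxy group and a tert-butoxy group. Further out the substrate has a five-membered ring with a methyl group, an amide link and a cyano group, and none of those parts change as drawn. Next to it stands the pyridone, with H2 on the ring nitrogen N2 and O1 on C9. On the right, O4 carries the former H2 and N3 is neutral, while the second molecule is the hydroxypyridine, with the former H3 on O1 and N2 bare. Two bonds form, O4-H2 and H3-O1. Two bonds break, N3-H3 and N2-H2.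

The change drawn is a proton relay via 2-pyridone that turns a zwitterionic tetrahedral adduct into the neutral form.

Now the forecaster's reasoning. The forecaster reasoned that the charge-separated adduct should be very unstable in the gas phase. It thought the alkoxide at O4 should be a strong base that the groups on C8 and the ammonium centre would only partly tame. It judged the proton on N3 to be quite acidic. Neutralizing both charges should release a great deal of energy, even after paying for the hydroxypyridine tautomer. From this the forecaster inferred its figure for the barrier.

The forecaster reasoned that the two transfers should be asynchronous. It argued that the alkoxide should be the strongest driving point, so the transfer of H2 should run ahead of that of H3. The forecaster pictured H2 past the middle of its transfer and nearer O4 at the saddle. It expected N2-H2 to be clearly stretched and O4-H2 to be short.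

Over to the calculation. The neural network potential OrbMol v2 yielded both geometries and energies. On the energies, the measure is gas-phase electronic energy, from the minimum at the start of the path; at the reactant end the molecules form a single complex.

The climb of this step comes to a barrier of 5.1 kcal/mol. The blind guess of 3.0 kcal/mol for the barrier proved 2.1 kcal/mol too low. The barrier is counted from a single arrangement and conformer of the partners, and a lower one may exist.

The bond forming on O4 comes next. The optimised structure has O4-H2 at 1.14 Å in the transition structure. The forecast of 1.15 Å for O4-H2 lay 0.01 Å too long. For comparison, the product carries O4-H2 of length 0.99 Å at the end of the path.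

The second proton now, on the oxygen of the pyridone. The saddle point has H3-O1 at 1.45 Å at the saddle, and the product has H3-O1 at 1.00 Å at the end of the path. On the nitrogen of the substrate, the reactant shows N3-H3 of length 1.05 Å at the path's reactant end, and the saddle point shows N3-H3 of length 1.12 Å in the transition structure.

A second measure of the same picture helps here: Wiberg bond orders are those of GFN2-xTB. Around H2 the saddle point carries an O4-H2 bond order of 0.51 in the transition structure and an N2-H2 bond order of 0.35. Around H3 it carries an H3-O1 bond order of 0.22 and an N3-H3 bond order of 0.66. At the carbons C8 and C9 the same structure has a C8-O4 bond order of 1.12 and an O1-C9 bond order of 1.38.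

One length remains, the bond between the ring nitrogen of the pyridone and its proton. The reactant shows N2-H2 at 1.05 Å in the path's first minimum. The saddle point shows N2-H2 measuring 1.36 Å at the saddle. The forecast of 1.35 Å for N2-H2 lay 0.01 Å too short. The potential was built to copy ωB97M-V with def2-TZVPD. The energy of the saddle point was lowered by three tenths of a kcal/mol, a shift fitted to DFT on related steps. Zero-point energy is left out of the electronic energies, while a hydrogen moves in this step.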